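`CC(C)(C)[N+:6](=[CH2:1])[O-:5].FC(F)(F)[CH:3]=[CH2:2]`

Five reacting atoms, C1, N6, O5, C2 and C3, form the ring at the saddle point of this step, and in that ring the bonds change: `CC(C)(C)[N+:6](=[CH2:1])[O-:5].FC(F)(F)[CH:3]=[CH2:2]>>CC(C)(C)[N:6]1[CH2:1][C@H:3](C(F)(F)F)[CH2:2][O:5]1`. As drawn, from left to right, this step is a 1,3-dipolar cycloaddition of a nitrone to an alkene. What do the structures alone tell us? On the left, N6 carries a tert-butyl group and a positive formal charge, O5 carries a negative one, and C1 is a methylene end double-bonded to N6. In the alkene, C3 bears the trifluoromethyl group and is double-bonded to C2. Two bonds form, C1-C3 and O5-C2. C1-N6 drops to a single bond, and C3-C2 drops to a single bond. The saddle point has the endo shape.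

A barrier is a barrier at some level, so a sceptic asks where the structures came from. The saddle point and the minima on both sides were optimised at B3LYP-D3(BJ)/def2-SVP, and every other level here is a single point on those geometries. Three things have to be known. How high is the barrier at the level of the optimisation? What does each other level give for this saddle point? By how much does each of them differ from the level of the optimisation? The level is B3LYP-D3(BJ)/def2-SVP in the gas phase, the energies are given in electronic energy and a barrier is counted from the separated molecules, unless something else is named.

The optimisation itself yields a barrier of 3.6 kcal/mol in electronic energy above the separated molecules at B3LYP-D3(BJ)/def2-SVP in the gas phase. The single points begin with a barrier of 11.2 kcal/mol in electronic energy above the separated molecules at B3LYP/6-31G(d)//B3LYP-D3(BJ)/def2-SVP in the gas phase. Beside it stands a barrier of 11.7 kcal/mol in electronic energy above the separated molecules at B3LYP/def2-SVP//B3LYP-D3(BJ)/def2-SVP in the gas phase. With the dispersion term back in place, the calculation has a barrier of 10.5 kcal/mol in electronic energy above the separated molecules at B3LYP-D3(BJ)/def2-TZVP//B3LYP-D3(BJ)/def2-SVP in the gas phase. Two single points remain. One comes to a barrier of 9.8 kcal/mol in electronic energy above the separated molecules at ωB97X-D/6-311+G(d,p)//B3LYP-D3(BJ)/def2-SVP in the gas phase. The other comes to a barrier of 11.9 kcal/mol in electronic energy above the separated molecules at ωB97X-D/def2-TZVP//B3LYP-D3(BJ)/def2-SVP in the gas phase.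

What, then, of the two ends of the step, taken in the same order? The optimisation yields a -33.0 kcal/mol reaction energy in electronic energy between the separate, relaxed molecules of the two sides at B3LYP-D3(BJ)/def2-SVP in the gas phase. The single points begin with a -28.5 kcal/mol reaction energy in electronic energy between the separate, relaxed molecules of the two sides at B3LYP/6-31G(d)//B3LYP-D3(BJ)/def2-SVP in the gas phase. Beside it stands a -27.1 kcal/mol reaction energy in electronic energy between the separate, relaxed molecules of the two sides at B3LYP/def2-SVP//B3LYP-D3(BJ)/def2-SVP in the gas phase. Next comes a -25.7 kcal/mol reaction energy in electronic energy between the separate, relaxed molecules of the two sides at B3LYP-D3(BJ)/def2-TZVP//B3LYP-D3(BJ)/def2-SVP in the gas phase. The remaining two are a -34.6 kcal/mol reaction energy in electronic energy between the separate, relaxed molecules of the two sides at ωB97X-D/6-311+G(d,p)//B3LYP-D3(BJ)/def2-SVP in the gas phase, and then a -33.4 kcal/mol reaction energy in electronic energy between the separate, relaxed molecules of the two sides at ωB97X-D/def2-TZVP//B3LYP-D3(BJ)/def2-SVP in the gas phase.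

Now the third question, how large each shift in the barrier is. Taking B3LYP/6-31G(d) to begin with, set against B3LYP-D3(BJ)/def2-SVP, B3LYP/6-31G(d)//B3LYP-D3(BJ)/def2-SVP raises the barrier, counted from the separated molecules, by 7.6 kcal/mol; both barriers are in electronic energy in the gas phase. What does the dispersion term do by itself? At B3LYP-D3(BJ)/def2-SVP, in electronic energy, the D3(BJ) dispersion term lowers the barrier, counted from the separated molecules, by 8.1 kcal/mol. And the larger basis set on the optimisation's own method? Set against B3LYP-D3(BJ)/def2-SVP, B3LYP-D3(BJ)/def2-TZVP//B3LYP-D3(BJ)/def2-SVP raises the barrier, counted from the separated molecules, by 6.9 kcal/mol; both barriers are in electronic energy in the gas phase. Two levels are still open, ωB97X-D/6-311+G(d,p) and ωB97X-D/def2-TZVP. For the one, set against B3LYP-D3(BJ)/def2-SVP, ωB97X-D/6-311+G(d,p)//B3LYP-D3(BJ)/def2-SVP raises the barrier, counted from the separated molecules, by 6.2 kcal/mol; both barriers are in electronic energy in the gas phase. For the other, set against B3LYP-D3(BJ)/def2-SVP, ωB97X-D/def2-TZVP//B3LYP-D3(BJ)/def2-SVP raises the barrier, counted from the separated molecules, by 8.3 kcal/mol; both barriers are in electronic energy in the gas phase.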